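I start where the forecaster started, with the step as drawn: `C/[C:5](=[CH:7]/[C:4](c1cccnc1)=[O:6])[O:2][CH:3]=O>>C[C:5](/[CH:7]=[C:4](/c1cccnc1)[O:6][CH:3]=O)=[O:2]`. The forecaster thought at once of a formyl group that would swing from one oxygen across to the other. As drawn, from left to right, this step is a 1,5-shift of an acyl group between the two oxygens of an enol ester of a 1,3-dicarbonyl compound.

I read the structures for myself. On the left, C3 is the formyl carbon, and it sits on O2. O2 sits on C5, and C5 carries the methyl group. C5 is double bonded to C7, and C7 is joined to C4. C4 carries the pyridine ring and is double bonded to O6. On the right, C3 sits on O6. O6-C3 forms and O2-C3 breaks. In the chain, C5-O2 rises to a double bond and O6-C4 drops to a single bond. C4-C7 rises to a double bond and C7-C5 drops to a single bond. The carbon skeleton keeps its connections.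

Now the forecaster's case. The forecaster pictured a formyl carbon nearing tetrahedral geometry, held between two stretched bonds to oxygen. The forecaster reasoned that O6 would be the nucleophile. The forecaster argued that an aryl ketone would offer a less available lone pair. The electron-poor pyridine ring should dampen O6 a little further. O6-C3 should therefore stand longer than O2-C3 at the transition state. The forecaster judged the conjugation at the two ends to be comparable, and it concluded that the reaction would be close to thermoneutral. The transition state should then be central. The forecaster reasoned that a shift with no catalyst would have to pay for the tetrahedral-like carbon unaided.

I turn to the calculation and take the geometry before any energy. The saddle point comes with a single imaginary frequency of 342i cm-1. The path has a single stage.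

I begin with the breaking bond. The reactant has O2-C3 at 1.37 Å at the reactant end of the path. The optimised transition state has O2-C3 at 1.68 Å at the transition state. The forecast of 1.88 Å for O2-C3 is 0.20 Å longer than the calculated value.

Next, the forming bond. The product has O6-C3 at 1.38 Å at the product end of the path. The transition state has O6-C3 at 1.67 Å at the transition state. The forecast of 1.95 Å for O6-C3 is 0.28 Å longer than the calculated value. O6-C3 at the transition state, 1.67 Å, and O2-C3, 1.68 Å, are about the same.

What does the imaginary mode do with these two bonds? O6-C3 makes up 47% of the stretching of the two forming and breaking bonds in the imaginary mode, and O2-C3 makes up 53% of the stretching of the two forming and breaking bonds in the imaginary mode.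

Bond orders come next. By bond order is meant the Wiberg bond order in the IAO basis, by charge the IAO charge, at B3LYP-D3(BJ)/def2-SVP. The transition state shows a bond order of 0.54 for O6-C3 at the transition state and a bond order of 0.53 for O2-C3. Along the carbon chain it has a bond order of 1.35 for C4-C7 and a bond order of 1.35 for C7-C5. At the oxygen ends of the chain it has a bond order of 1.35 for O6-C4 and a bond order of 1.39 for C5-O2.

How far along are the two bonds? O6-C3 has made 53% of its change in bond order, and O2-C3 has made 49% of its change in bond order. On average the two forming and breaking bonds stand at 51% of their change in bond order. The blind forecast that the transition state would be central holds: the transition state is central. At the transition state, O6-C3 and O2-C3 are about equally far along.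

I check the charges on the oxygens. The reactant carries O6 with a charge of -0.43 e at the reactant end of the path and O2 with a charge of -0.32 e. The transition state carries O6 with a charge of -0.37 e at the transition state and O2 with a charge of -0.37 e. For the formyl carbon I note C3 with a charge of 0.42 e at the reactant end of the path and C3 with a charge of 0.42 e at the transition state.

Now the energy, the last thing I settle. Unless something else is named, an energy here is an electronic energy at ωB97M-V/def2-TZVP on geometries from B3LYP-D3(BJ)/def2-SVP in the gas phase and a barrier is counted from the minimum at the reactant end of the path. Between the two ends, the calculation gives a reaction energy of 0.8 kcal/mol in electronic energy between the minima at the two ends of the path at ωB97M-V/def2-TZVP//B3LYP-D3(BJ)/def2-SVP in the gas phase.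

Does a continuum medium move the climb? Going from the gas phase to the SMD (solvation model based on density) continuum model of acetonitrile at B3LYP-D3(BJ)/def2-SVP, in electronic energy, moves the barrier, counted from the reactant at its lowest located minimum, by 0.3 kcal/mol: the two values count as about the same. Going from the gas phase to the SMD (solvation model based on density) continuum model of toluene at B3LYP-D3(BJ)/def2-SVP, in electronic energy, moves the barrier, counted from the reactant at its lowest located minimum, by 0.4 kcal/mol: the two values count as about the same.

Now the height across the levels. Keeping the structures of the saddle point and of the minima on both sides as B3LYP-D3(BJ)/def2-SVP gave them, the barrier in electronic energy above the minimum at the reactant end of the path in the gas phase is 10.5 kcal/mol at B3LYP-D3(BJ)/def2-SVP, 13.7 kcal/mol at M06-2X/6-31G(d), 9.7 kcal/mol at PBE0-D3(BJ)/def2-SVP, 12.7 kcal/mol at ωB97X-D/def2-SVP and 11.8 kcal/mol at ωB97M-V/def2-TZVP. The blind forecast of 28.0 kcal/mol for the barrier in electronic energy above the minimum at the reactant end of the path at ωB97M-V/def2-TZVP//B3LYP-D3(BJ)/def2-SVP in the gas phase lies 16.2 kcal/mol over the calculated value.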